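`CC(=O)[N-:8]/[N+:6](C)=[N:5]/C.C/[CH:2]=[CH:4]/[N+](=O)[O-]`

Notes for later, one step only. The ring to keep in mind has five atoms: N8, N6 and N5 from one partner, C2 and C4 from the other. The reaction as drawn: `CC(=O)[N-:8]/[N+:6](C)=[N:5]/C.C/[CH:2]=[CH:4]/[N+](=O)[O-]>>CC(=O)[N:8]1[N:6](C)[N:5](C)[C@@H:2](C)[C@@H:4]1[N+](=O)[O-]`. The step drawn here, read from left to right, is a 1,3-dipolar cycloaddition of an azimine to an alkene. One convention for these notes: by bond order is meant the Wiberg bond order in the IAO basis, by charge the IAO charge.

Left side, reading the drawing. The three nitrogens form a chain with N6 in the middle. N8 is an outer atom; it carries the acetyl group and the formal negative charge. N6 carries a methyl group and the formal positive charge. N5, the other outer atom, carries a methyl group of its own and is double-bonded to N6. In the alkene, C2 carries a methyl group, C4 carries the nitro group, and the double bond joins the two.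

Right side: two bonds form, N5-C2 and N8-C4. N5-N6 drops to a single bond, and C2-C4 drops to a single bond as well. N6 takes on no new partner in the ring closure; it keeps its methyl group and stands between N5 and N8 in the saturated ring. C4 now has the nitro group and N8 as neighbours, and C2 has the methyl group and N5. The transition state is endo, with the nitro group as the reference group.

Now the energy convention. Energies are given in electronic energy at B3LYP-D3(BJ)/def2-SVP in the gas phase, unless something else is named, and a barrier is counted from the complex of the two partners.

Take the pair N5 and C2 and the pair N8 and C4: at 26% of the stretch of the path in which the bonds change the electronic energy at B3LYP-D3(BJ)/def2-SVP in the gas phase is 7.7 kcal/mol above the complex of the two partners, with N5-C2 at 2.09 Å (bond order 0.29), N8-C4 at 2.47 Å (0.11). Where does the transition state lie? The transition state lies at 38% of the stretch of the path in which the bonds change. How high is it? The calculation gives a barrier of 9.8 kcal/mol in electronic energy above the complex of the two partners at B3LYP-D3(BJ)/def2-SVP in the gas phase. Beside it stands a barrier of 14.3 kcal/mol in electronic energy above the complex of the two partners at ωB97M-V/def2-TZVP//B3LYP-D3(BJ)/def2-SVP in the gas phase. How far have the two forming bonds come by then? The two forming bonds have made 34% of their change in bond order at the transition state, on average: by that measure (under 40% early, over 60% late) it is early; where it lies on the way, in per cent of the stretch, is another measure.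

Do N5-C2 and N8-C4 change together or one after the other? Along the path N8-C4 lags behind N5-C2. Bond by bond, N5-C2 reaches half of its change at 37% of the stretch of the path in which the bonds change, and N8-C4 reaches half of its change at 76% of that stretch. Along the path the bonds change in one stage.

Now the same four atoms, N5, C2, N8 and C4, once more: at 98% of the stretch of the path in which the bonds change the electronic energy at B3LYP-D3(BJ)/def2-SVP in the gas phase is 13.3 kcal/mol below the complex of the two partners, with N5-C2 at 1.48 Å (bond order 0.96), N8-C4 at 1.52 Å (0.94). At 98% of that stretch the path is not yet at its end: the energy there lies 13.8 kcal/mol above the minimum at the product end of the path. The step as a whole comes with a reaction energy in electronic energy between the minima at the two ends of the path at B3LYP-D3(BJ)/def2-SVP in the gas phase that comes to -27.1 kcal/mol.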